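What could the forecaster see? It had the structures at both ends, the bonds that change, the level and the medium; it saw no number of the calculation, neither a length nor an energy. The step as drawn is `O=[N+]([O-])c1cccc(/[N:5]=[CH:2]/[O:6][c:7]2ccccc2)c1>>O=[N+]([O-])c1cccc([N:5]([CH:2]=[O:6])[c:7]2ccccc2)c1`. As drawn, from left to right, this step is a Chapman rearrangement.

In the reactant O6 stands between C2 and C7, and C7 belongs to an unsubstituted phenyl ring. N5 is double-bonded to C2 and carries the second ring, whose nitro group sits meta to N5. In the product N5 carries both rings and C2 has a double bond to O6. So C7-N5 forms and C7-O6 breaks; in the same step O6-C2 rises to a double bond and C2-N5 drops to a single bond.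

What has to be known, then, is how C7 can change partners, and at what price. The forecaster expected the lone pair of N5 to attack C7 during the cleavage of C7-O6. It pictured a cyclic transition state holding N5, C2, O6 and C7. That ring should be costly to form. The attack should also demand a partly pyramidal C7. The forecaster assumed that the unsubstituted ring would give C7 no help with incoming negative charge. It judged that the nitro group would make N5 a somewhat poorer nucleophile. Each of these costs should push the barrier up. The forecaster reasoned that the ring would force both partial bonds to be short. It expected C7 to sit between N5 and O6. It reasoned that the ring would tie bond making and bond breaking closely together. The forecaster concluded that the transition state would be central.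

Does the path pause anywhere on its way? The path runs in one stage, with a single imaginary frequency of 605i cm-1 at its saddle point. Which motion does that mode carry? Of the stretching of the two forming and breaking bonds in the imaginary mode, C7-O6 makes up 63%.

Now the lengths, beginning with the bond that must break. The optimised structure has C7-O6 measuring 1.39 Å at the reactant end of the path. The saddle point then has C7-O6 measuring 1.82 Å at the transition state, and the forecast of 1.90 Å for C7-O6 was 0.08 Å too long, which counts as a hit. What of the new bond? Once finished it shows C7-N5 measuring 1.43 Å at the product end of the path. The computed saddle point holds C7-N5 measuring 1.93 Å at the transition state. The forecast of 2.00 Å for C7-N5 was 0.07 Å too long, which counts as a hit.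

Lengths alone leave open how far each bond has travelled, and that needs a measure. Charges are IAO charges and bond orders are Wiberg bond orders in the IAO basis, at B3LYP-D3(BJ)/def2-SVP. The saddle point carries a C7-N5 bond order of 0.46 at the transition state and a C7-O6 bond order of 0.49. Around C2 it has an O6-C2 bond order of 1.39 and a C2-N5 bond order of 1.50. C7-N5 has covered 45% of the way to its product bond order, and C7-O6 has covered 49% of the way to its product bond order. The two forming and breaking bonds have made 47% of their change in bond order on average. The blind forecast that the transition state would be central holds: the saddle point is central.

What happens to the charge on the two heteroatoms? The calculation sets a charge of -0.32 e on N5 at the reactant end of the path beside a charge of -0.24 e on N5 at the transition state. The oxygen pairs a charge of -0.29 e on O6 at the reactant end of the path with a charge of -0.37 e on O6 at the transition state.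

That leaves the energies, and a convention has to come with them: barriers are counted from the minimum at the reactant end of the path; unless something else is named they are given in electronic energy, in the gas phase, at ωB97M-V/def2-TZVP//B3LYP-D3(BJ)/def2-SVP. How much separates the two ends of the path? The calculation arrives at a reaction energy in electronic energy between the minima at the two ends of the path at ωB97M-V/def2-TZVP//B3LYP-D3(BJ)/def2-SVP in the gas phase that comes to -15.2 kcal/mol.

How much does the medium move the climb? Going from the gas phase to the SMD (solvation model based on density) continuum model of acetonitrile at B3LYP-D3(BJ)/def2-SVP, in electronic energy, lowers the barrier, counted from the reactant at its lowest located minimum, by 1.5 kcal/mol. Going from the gas phase to the SMD (solvation model based on density) continuum model of toluene at B3LYP-D3(BJ)/def2-SVP, in electronic energy, moves the barrier, counted from the reactant at its lowest located minimum, by 0.9 kcal/mol, which counts as about the same.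

How high is the climb itself, and does the answer depend on the method? Keeping the structures of the saddle point and of the minima on both sides as B3LYP-D3(BJ)/def2-SVP gave them, the barrier in electronic energy above the minimum at the reactant end of the path in the gas phase is 45.1 kcal/mol at B3LYP-D3(BJ)/def2-SVP, 44.7 kcal/mol at B3LYP-D3(BJ)/6-31G(d), 45.3 kcal/mol at PBE0-D3(BJ)/def2-SVP, 46.6 kcal/mol at ωB97X-D/6-311+G(d,p) and 46.9 kcal/mol at ωB97M-V/def2-TZVP. The blind forecast of 40.0 kcal/mol for the barrier in electronic energy above the minimum at the reactant end of the path at ωB97M-V/def2-TZVP//B3LYP-D3(BJ)/def2-SVP in the gas phase was 6.9 kcal/mol too low.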